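The step as drawn is `c1(C(=O)N(c2[c:6]ccc(c2C#N)-c2ccc3c(OCC3)c2)C[CH:4]=[CH2:9])sc2c(n1)CCNC2>>c1(-c2ccc3CCOc3c2)cc[c:6]2c(N(C(c3nc4c(CNCC4)s3)=O)C[CH:4][CH2:9]2)c1C#N`.

What sits around the reacting atoms? C6 is a carbon of the ring that also bears the cyano group, and it holds no hydrogen and no substituent: it carries the unpaired electron. One neighbour of C6 is the ring carbon that holds the amide nitrogen, and the cyano group stands on the next ring carbon beyond. The nitrogen carries a carbonyl group attached to the fused sulfur-containing ring system, and a methylene group that links it to C4. C4 is double-bonded to the terminal carbon C9.

As drawn, the step is a six-membered ring closure by an aryl radical onto an allyl group.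

Which bonds have to change? C9-C6 forms and C9-C4 turns into a single bond. The new ring runs through C6, the nitrogen-bearing ring carbon, the nitrogen, the methylene carbon, C4 and C9, and the unpaired electron stands on C4 in the product.

How long are these two bonds at the saddle point? The computation yields C9-C6 measuring 2.34 Å at the saddle point, alongside C9-C4 measuring 1.34 Å at the transition state.

And on either side of it? The reactant has C9-C4 at 1.32 Å at the start of the path. The product has C9-C4 at 1.49 Å at the product end and C9-C6 measuring 1.51 Å in the path's last minimum.

How high is the barrier to this closure, and where does the step finish? Geometries and energies are those of the neural network potential OrbMol v2. As a convention, gas-phase free energy (low modes treated after Grimme, 1 atm and 298 K) is meant, counted from the starting minimum. In the calculation, the closure has a 4.5 kcal/mol barrier. The optimised structures give a reaction energy that comes to -38.7 kcal/mol between the path's two minima. A single initial conformer lies behind the barrier. The potential was fitted to ωB97M-V/def2-TZVPD.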